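You asked: when `[CH2-][N+]#Cc1ccccc1` meets `C#CCOC(=O)OC`, which alkyne carbon ends up on which end of the chain?

Let us begin with what the drawings show. In `c1ccc([C:6]#[N+:9][CH2-:2])cc1` the phenyl ring stands on C6, C6 is triply bonded to N9, and N9 carries the methylene end C2. N9 bears a formal positive charge and C2 a formal negative one, and C2 holds two hydrogens and no other group. In `COC(=O)OC[C:4]#[CH:5]` the triple bond runs between C4 and C5. C5 carries a single hydrogen. C4 carries a methylene arm, and through an oxygen that arm leads on to the carbonate group.

The two ends of the chain, C2 and C6, each have to find a carbon of the triple bond, and there are two ways to pair them. On the substituted carbon at unsubstituted carbon path, C6-C5 and C2-C4 form, as in `c1ccc([C:6]#[N+:9][CH2-:2])cc1.COC(=O)OC[C:4]#[CH:5]>>COC(=O)OC[C:4]1=[CH:5][C:6](c2ccccc2)=[N:9][CH2:2]1`. On the substituted carbon at substituted carbon path, C6-C4 and C2-C5 form, as in `c1ccc([C:6]#[N+:9][CH2-:2])cc1.COC(=O)OC[C:4]#[CH:5]>>COC(=O)OC[C:4]1=[CH:5][CH2:2][N:9]=[C:6]1c1ccccc1`. Either way two bonds form and the product holds a five-membered ring of four carbons and one nitrogen. In `COC(=O)OCC1=CC(c2ccccc2)=NC1` the phenyl-bearing ring carbon is bonded to the ring carbon that carries a hydrogen. In `COC(=O)OCC1=CCN=C1c1ccccc1` it is bonded to the ring carbon that carries the carbonate arm.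

What would one expect from these structures alone? The forecaster reasoned that the electronic pull of the carbonate would be small at its distance from the triple bond. The forecaster pictured the phenyl-bearing C6 going to the bare terminal carbon C5. The small methylene carbon C2 would then take C4 with its arm, and each substituted carbon would find its least occupied partner. On the other path the phenyl ring would be pushed against the carbonate chain. The forecaster reasoned that the flexible arm could rotate away and that the two saddle points would lie close in energy. The forecaster expected that the substituted carbon at unsubstituted carbon path would have the lower barrier.

The level is ωB97M-V/def2-TZVP//B3LYP-D3(BJ)/def2-SVP in the gas phase, the energies are given in electronic energy and a barrier is counted from the separated molecules, unless something else is named. On the order of the two barriers, the blind forecast that the substituted carbon at unsubstituted carbon path would have the lower barrier does not hold: the barrier in electronic energy above the separated molecules at ωB97M-V/def2-TZVP//B3LYP-D3(BJ)/def2-SVP in the gas phase on the substituted carbon at substituted carbon path, 4.0 kcal/mol, is lower than that on the substituted carbon at unsubstituted carbon path, 6.0 kcal/mol. The blind forecast of 2.0 kcal/mol for the gap by which the substituted carbon at unsubstituted carbon path would lie below the other, both barriers taken in electronic energy above the separated molecules at ωB97M-V/def2-TZVP//B3LYP-D3(BJ)/def2-SVP in the gas phase, came out 4.0 kcal/mol too large. Set directly against each other, the barrier in electronic energy above the separated molecules at ωB97M-V/def2-TZVP//B3LYP-D3(BJ)/def2-SVP in the gas phase of the substituted carbon at unsubstituted carbon path lies 2.0 kcal/mol above that of the substituted carbon at substituted carbon path. The substituted carbon at substituted carbon path is favoured over the substituted carbon at unsubstituted carbon path, of the paths computed.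

The question now is what the two transition states look like. Bond orders are Wiberg bond orders in the IAO basis and charges are IAO charges, at B3LYP-D3(BJ)/def2-SVP. The transition state is early in both paths. Take the new bonds of the substituted carbon at substituted carbon path: C6-C4 has made 18% of its change in bond order at the transition state of the substituted carbon at substituted carbon path, and C2-C5 has made 20% of its change in bond order. C2-C5 and C6-C4 are about equally far along at the transition state of the substituted carbon at substituted carbon path. On the other path, C6-C5 has made 18% of its change in bond order at the transition state of the substituted carbon at unsubstituted carbon path, and C2-C4 has made 17% of its change in bond order.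

Charges come next, beginning at the phenyl-bearing carbon: the charge on C6 at the transition state of the substituted carbon at substituted carbon path, 0.05 e, and that at the transition state of the substituted carbon at unsubstituted carbon path, 0.04 e, are about the same. The remaining reacting carbons of the substituted carbon at substituted carbon path show C2 with a charge of -0.24 e at the transition state of the substituted carbon at substituted carbon path, C4 with a charge of -0.06 e and C5 with a charge of -0.24 e. Those of the other path show C2 with a charge of -0.26 e at the transition state of the substituted carbon at unsubstituted carbon path, C5 with a charge of -0.22 e and C4 with a charge of -0.08 e.

Now look past the saddle points to the two rings. The calculation has a reaction energy on the substituted carbon at substituted carbon path of -98.1 kcal/mol in electronic energy between the separate, relaxed molecules of the two sides at ωB97M-V/def2-TZVP//B3LYP-D3(BJ)/def2-SVP in the gas phase. Beside it stands a reaction energy on the substituted carbon at unsubstituted carbon path of -99.1 kcal/mol in electronic energy between the separate, relaxed molecules of the two sides at ωB97M-V/def2-TZVP//B3LYP-D3(BJ)/def2-SVP in the gas phase.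

One comparison of the barriers remains: the barrier in electronic energy above the separated molecules at B3LYP-D3(BJ)/def2-SVP in the gas phase on the substituted carbon at unsubstituted carbon path, 2.9 kcal/mol, is higher than that on the substituted carbon at substituted carbon path, 0.2 kcal/mol.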